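Let us start where the forecaster started. What could it see? The structures, the bonds that change, the level, the medium and the question put to it. What could it not see? Any number of the calculation. So put yourself in its seat and look at the step as drawn: `CC(C)(C)OC[CH:6]=[O+:9][BH3-:1]>>CC(C)(C)OC[CH2:6][O:9][BH2:1]`.

As drawn, from left to right, this step is a hydride shift from boron to carbon in the Lewis adduct of a borane and a carbonyl compound.

Read the left side with me. O9 is doubly bonded to C6 and singly bonded to B1, with a formal positive charge on O9 and a formal negative charge on B1. Boron bears three hydrogens, and H1 is the one we follow. C6 bears one hydrogen and a methylene group, and that methylene group leads through an ether oxygen to a tert-butyl group. Now read the right side. The former H1 stands on C6, B1 keeps two hydrogens, and O9 is singly bonded to both C6 and B1. Both formal charges are gone. So which bonds must change as drawn? H1-C6 forms, B1-H1 breaks, and C6-O9 drops to a single bond.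

What would you make of that from the drawing alone? The forecaster reasoned that the bond from O9 to boron would drain electron density from the carbonyl and leave C6 strongly electrophilic. It thought the hydrogens on the negatively charged boron would be poised to leave. It argued that H1 would have only a short way to travel inside a compact ring. It concluded that activation of this kind should keep the barrier down. The alkoxymethyl group on C6 was thought to push the barrier up a bit. And the transition state? The forecaster reasoned that a strongly exothermic step should have an early transition state. It expected B1-H1 to be stretched only slightly at that point. It expected H1-C6 to be still long there.

Now you can open the calculation, where one convention applies to the energies throughout: energies are given in electronic energy at ωB97M-V/def2-TZVP//B3LYP-D3(BJ)/def2-SVP in the gas phase, unless something else is named, and a barrier is counted from the reactant at its lowest located minimum. Where do the two sides stand against each other? The step carries a reaction energy of -40.9 kcal/mol in electronic energy between the separate, relaxed molecules of the two sides at ωB97M-V/def2-TZVP//B3LYP-D3(BJ)/def2-SVP in the gas phase. Does the surrounding medium shift the climb? Going from the gas phase to the SMD (solvation model based on density) continuum model of acetonitrile at B3LYP-D3(BJ)/def2-SVP, in electronic energy, raises the barrier, counted from the reactant at its lowest located minimum, by 3.4 kcal/mol. And the other solvent? Going from the gas phase to the SMD (solvation model based on density) continuum model of toluene at B3LYP-D3(BJ)/def2-SVP, in electronic energy, raises the barrier, counted from the reactant at its lowest located minimum, by 1.5 kcal/mol. Now the height of the climb itself. With the saddle point and the minima on both sides kept as optimised at B3LYP-D3(BJ)/def2-SVP, the barrier in electronic energy above the reactant at its lowest located minimum in the gas phase comes to 15.5 kcal/mol at B3LYP-D3(BJ)/def2-SVP, 13.9 kcal/mol at M06-2X/6-311+G(d,p), 15.1 kcal/mol at ωB97X-D/def2-SVP, 14.3 kcal/mol at ωB97X-D/def2-TZVP and 14.0 kcal/mol at ωB97M-V/def2-TZVP. The blind forecast of 10.0 kcal/mol for the barrier in electronic energy above the reactant at its lowest located minimum at ωB97M-V/def2-TZVP//B3LYP-D3(BJ)/def2-SVP in the gas phase lies 4.0 kcal/mol under the calculated value.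

Turn next to the geometry. For the bond to boron, the calculation has a B1-H1 distance of 1.22 Å at the reactant end of the path and a B1-H1 distance of 1.25 Å at the transition state. The forecast of 1.33 Å for B1-H1 is 0.08 Å longer than the calculated value and counts as a hit. On the carbon side, the computed path holds an H1-C6 distance of 1.10 Å at the product end of the path and an H1-C6 distance of 2.01 Å at the transition state. The forecast of 1.48 Å for H1-C6 is 0.53 Å shorter than the calculated value.

What do the electrons say? One note on the terms: the charges are IAO charges and the bond orders are of Wiberg's kind, in the IAO basis, at B3LYP-D3(BJ)/def2-SVP. The charges come next, with -0.25 e on B1 at the reactant end of the path and -0.19 e on B1 at the transition state. For the moving hydrogen, you find -0.05 e on H1 at the reactant end of the path and -0.02 e on H1 at the transition state. The carbon that receives it has 0.27 e on C6 at the reactant end of the path and 0.31 e on C6 at the transition state.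

Now the bonds at the top of the climb. The transition state has H1-C6 with a bond order of 0.09 and B1-H1 with a bond order of 0.84. The two bonds around O9 appear there as C6-O9 with a bond order of 1.49 and B1-O9 with a bond order of 0.58. How far have the bonds come? H1-C6 has made 9% of its change in bond order, and B1-H1 has made 14% of its change in bond order. The two forming and breaking bonds have made 11% of their change in bond order on average, with a synchronicity of 0.78 at the transition state. The path runs in one stage. The blind forecast that the transition state would be early holds: this is an early transition state.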